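Let us begin with what the forecaster could not see: any number of the calculation, whether an energy, a distance or a bond order. What it could see were the structures, the bonds that change, the level and the medium, and we have the same things in front of us at the start. We draw the step on the board: `O=[C:7]=[CH:3]Br.C[Si](C)(C)CC[CH:4]=[O:6]>>C[Si](C)(C)CC[C@H:4]1[C@@H:3](Br)[C:7](=O)[O:6]1`. The step drawn here, read from left to right, is a [2+2] cycloaddition of a ketene with a carbonyl compound to a beta-lactone. Partner A is `O=[C:7]=[CH:3]Br`, which bears C3 and C7, and partner B is `C[Si](C)(C)CC[CH:4]=[O:6]`, which bears C4 and O6.

Let us read the drawing slowly, before anybody talks about energies. C3 carries the bromine and one hydrogen, and a double bond joins it to C7. C7 carries a terminal oxygen by a second double bond. On the other side, C4 is the aldehyde carbon, doubly bonded to O6. A chain of two methylene groups leads away from C4 to a silicon atom with three methyl groups on it. Now the changes. C3-C4 forms and C7-O6 forms. C3-C7 drops to a single bond, and C4-O6 drops to a single bond. The bromine stays on C3 throughout. The drawn product holds a ring of four atoms, with a carbonyl group on it and the silyl chain still attached.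

Now we follow the forecaster through this drawing. The forecaster reasoned that the aldehyde oxygen O6 would attack the central ketene carbon C7, and it pictured C7 as the site of lowest electron density. It expected C3-C4 to trail behind that attack. The forecaster thought the remote silyl group should have little electronic influence. The bromine on C3 should make C7 more electrophilic and should lower the barrier somewhat. An aliphatic aldehyde should be only a modest nucleophile, and the gas phase should give a polarised transition state no stabilisation. The forecaster guessed a figure for the barrier from these points. The forecaster guessed a distance for each forming bond from the same picture, with C7-O6 advanced and C3-C4 still long. The forecaster reasoned that one advanced bond and one barely begun would average out, and it concluded that the transition state would be central.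

Now we turn to the calculation, beginning with the shape of the path. The path has a single stage. The saddle point on it carries a single imaginary frequency of 413i cm-1.

Before any energy goes on the board, we fix the convention: the level is ωB97X-D/def2-TZVP//B3LYP-D3(BJ)/def2-SVP in the gas phase and the energies are given in electronic energy, unless something else is named; a barrier is counted from the separated molecules. We take the two ends of the step to begin with, and between them stands a -37.2 kcal/mol reaction energy in electronic energy between the separate, relaxed molecules of the two sides at ωB97X-D/def2-TZVP//B3LYP-D3(BJ)/def2-SVP in the gas phase. How high is the pass that separates them? On the geometries optimised at B3LYP-D3(BJ)/def2-SVP, the saddle point's and those of the minima on both sides, the barrier in electronic energy above the separated molecules in the gas phase comes to 13.3 kcal/mol at B3LYP-D3(BJ)/def2-SVP, 18.6 kcal/mol at B3LYP/6-31G(d), 18.7 kcal/mol at M06-2X/def2-TZVP, 17.2 kcal/mol at ωB97X-D/def2-SVP and 19.1 kcal/mol at ωB97X-D/def2-TZVP. The blind forecast of 26.0 kcal/mol for the barrier in electronic energy above the separated molecules at ωB97X-D/def2-TZVP//B3LYP-D3(BJ)/def2-SVP in the gas phase was 6.9 kcal/mol too high.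

Does a surrounding medium move the barrier? Going from the gas phase to the SMD (solvation model based on density) continuum model of acetonitrile at B3LYP-D3(BJ)/def2-SVP, in electronic energy, moves the barrier, counted from the separated molecules, by 0.5 kcal/mol, which counts as about the same. Going from the gas phase to the SMD (solvation model based on density) continuum model of toluene at B3LYP-D3(BJ)/def2-SVP, in electronic energy, moves the barrier, counted from the separated molecules, by 0.1 kcal/mol, which counts as about the same.

Let us now put a ruler on the saddle point, taking one forming bond at a time. The optimised structure has a C3-C4 distance of 2.33 Å at the transition state. The forecast of 2.25 Å for C3-C4 was 0.08 Å too short, which counts as a hit. At the oxygen end of the ring, the same structure has a C7-O6 distance of 1.76 Å. The forecast of 1.75 Å for C7-O6 was 0.01 Å too short, which counts as a hit. For scale we write the far end of the path beside them, where the ring has a C3-C4 distance of 1.55 Å at the product end of the path and a C7-O6 distance of 1.36 Å.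

What does the imaginary mode do to these two bonds? Of the stretching of the two forming bonds in the imaginary mode, C3-C4 makes up 28%, and of the stretching of the two forming bonds in the imaginary mode, C7-O6 makes up 72%.

The next measure needs a definition on the board: by bond order is meant the Wiberg bond order in the IAO basis, by charge the IAO charge, at B3LYP-D3(BJ)/def2-SVP. The two new bonds at the saddle point stand as C3-C4 with a bond order of 0.27 at the transition state and C7-O6 with a bond order of 0.45. Beside them we write C3-C7 with a bond order of 1.37 and C4-O6 with a bond order of 1.41.

Where on the way from reactants to product does this structure stand? We take each new bond in its turn. C3-C4 has covered 27% of the way to its product bond order. C7-O6 has covered 42% of the way to its product bond order. On average the two forming bonds stand at 35% of their change in bond order. The blind forecast that the transition state would be central does not hold: the transition state is early.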